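`C[C:6]1=[CH:8][C:1](=O)[C@:4]1(C)F`

Let us start with what sits where, colleagues: C4 carries a methyl group and a fluorine atom, C6 next to it carries a methyl group, C8 carries a hydrogen, and C1 carries the carbonyl oxygen, as we see in `C[C:6]1=[CH:8][C:1](=O)[C@:4]1(C)F>>C/[C:6]([CH:8]=[C:1]=O)=[C:4](\C)F`. The ring as drawn has four members. As drawn, from left to right, this step is an electrocyclic ring opening of a cyclobutenone to a vinylketene. C1-C4 breaks, C1-C8 rises to a double bond, C6-C4 rises to a double bond, and C8-C6 drops to a single bond.

What would one make of this from the structures alone? The forecaster reasoned that the methyl group and the fluorine on C4 must each rotate inward or outward. It thought an inward fluorine would push lone pair density into the developing pi system. The forecaster inferred from the drawn product that the fluorine rotated inward and the methyl group outward. That sense of rotation was expected to put the barrier above that of an unsubstituted cyclobutenone. The forecaster argued that the gain from opening the ring would be offset by trading a conjugated enone for a ketene and by losing a carbon-carbon sigma bond. It expected a further cost from the fluorine near the ketene arm and from the two methyl groups lying cis. The forecaster concluded that the opening would cost energy.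

Now we ask how high the climb is, and we fix our convention: what follows is electronic energy at ωB97M-V/def2-TZVP on geometries from B3LYP-D3(BJ)/def2-SVP in the gas phase wherever nothing else is named, with each barrier counted from the reactant at its lowest located minimum. The calculation gives a barrier in electronic energy above the reactant at its lowest located minimum at ωB97M-V/def2-TZVP//B3LYP-D3(BJ)/def2-SVP in the gas phase that comes to 38.8 kcal/mol. On the height of the climb, the blind forecast of 36.0 kcal/mol for the barrier in electronic energy above the reactant at its lowest located minimum at ωB97M-V/def2-TZVP//B3LYP-D3(BJ)/def2-SVP in the gas phase lies 2.8 kcal/mol under the calculated value.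

We go on through the kinds of energy. Next on the board comes a barrier in electronic energy with zero-point energy above the reactant at its lowest located minimum at ωB97M-V/def2-TZVP//B3LYP-D3(BJ)/def2-SVP in the gas phase that comes to 36.8 kcal/mol. Enthalpy gives us a barrier in enthalpy above the reactant at its lowest located minimum at ωB97M-V/def2-TZVP//B3LYP-D3(BJ)/def2-SVP in the gas phase that comes to 36.9 kcal/mol. For free energy we write a barrier in free energy (harmonic, 1 atm) above the reactant at its lowest located minimum at ωB97M-V/def2-TZVP//B3LYP-D3(BJ)/def2-SVP in the gas phase that comes to 36.3 kcal/mol. The treatment of the low modes brings a barrier in free energy (low modes after Grimme, 1 atm) above the reactant at its lowest located minimum at ωB97M-V/def2-TZVP//B3LYP-D3(BJ)/def2-SVP in the gas phase that comes to 36.5 kcal/mol. For a dissolved species, the standard state of a free energy is the fixed reference concentration at which that free energy is quoted. The molar standard state gives a barrier in free energy (harmonic, 1 M) above the reactant at its lowest located minimum at ωB97M-V/def2-TZVP//B3LYP-D3(BJ)/def2-SVP in the gas phase that comes to 36.3 kcal/mol. With the low modes treated as well, we have a barrier in free energy (low modes after Grimme, 1 M) above the reactant at its lowest located minimum at ωB97M-V/def2-TZVP//B3LYP-D3(BJ)/def2-SVP in the gas phase that comes to 36.5 kcal/mol.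

Now we keep the geometries and change the level. On the geometries optimised at B3LYP-D3(BJ)/def2-SVP, the saddle point's and those of the minima on both sides, the barrier in electronic energy above the reactant at its lowest located minimum in the gas phase comes to 34.9 kcal/mol at B3LYP-D3(BJ)/def2-SVP, 35.6 kcal/mol at B3LYP/6-31G(d), 36.8 kcal/mol at PBE0-D3(BJ)/def2-TZVP and 38.8 kcal/mol at ωB97M-V/def2-TZVP. Set against B3LYP-D3(BJ)/def2-SVP, B3LYP/6-31G(d)//B3LYP-D3(BJ)/def2-SVP moves the barrier, counted from the reactant at its lowest located minimum, by 0.7 kcal/mol, which counts as about the same, both in electronic energy in the gas phase. Set against B3LYP-D3(BJ)/def2-SVP, PBE0-D3(BJ)/def2-TZVP//B3LYP-D3(BJ)/def2-SVP raises the barrier, counted from the reactant at its lowest located minimum, by 1.9 kcal/mol, both in electronic energy in the gas phase.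

Last come the continuum media. Going from the gas phase to a conductor-like polarizable continuum model of acetonitrile at B3LYP-D3(BJ)/def2-SVP, in electronic energy, raises the barrier, counted from the reactant at its lowest located minimum, by 1.4 kcal/mol. On to the other continuum treatment of that medium: going from the gas phase to the SMD (solvation model based on density) continuum model of acetonitrile at B3LYP-D3(BJ)/def2-SVP, in electronic energy, raises the barrier, counted from the reactant at its lowest located minimum, by 1.6 kcal/mol. Then we swap the medium: going from the gas phase to a conductor-like polarizable continuum model of toluene at B3LYP-D3(BJ)/def2-SVP, in electronic energy, moves the barrier, counted from the reactant at its lowest located minimum, by 0.8 kcal/mol, which counts as about the same. And its partner: going from the gas phase to the SMD (solvation model based on density) continuum model of toluene at B3LYP-D3(BJ)/def2-SVP, in electronic energy, raises the barrier, counted from the reactant at its lowest located minimum, by 1.1 kcal/mol.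

Where does the step lead? We note a reaction energy of -3.2 kcal/mol in electronic energy between the minima at the two ends of the path at B3LYP-D3(BJ)/def2-SVP in the gas phase. The calculation has a reaction energy of 0.6 kcal/mol in electronic energy between the minima at the two ends of the path at ωB97M-V/def2-TZVP//B3LYP-D3(BJ)/def2-SVP in the gas phase. We also write down a reaction energy of 0.3 kcal/mol in electronic energy between the separate, relaxed molecules of the two sides at ωB97M-V/def2-TZVP//B3LYP-D3(BJ)/def2-SVP in the gas phase. The blind forecast of 8.0 kcal/mol for the reaction energy in electronic energy between the separate, relaxed molecules of the two sides at ωB97M-V/def2-TZVP//B3LYP-D3(BJ)/def2-SVP in the gas phase lies 7.7 kcal/mol over the calculated value.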